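Here is the step, and I take it as drawn: `FC(F)(F)c1cccc([C@@H:8]([CH2:9][CH:1]=[CH2:5])[CH:2]=[CH2:7])c1>>FC(F)(F)c1cccc(/[CH:8]=[CH:2]/[CH2:7][CH2:5][CH:1]=[CH2:9])c1`.

The forecaster thought first of a closed array of six atoms. The step drawn here, read from left to right, is a Cope rearrangement.

I do the bookkeeping before anything else. On the left, C8 carries the aryl ring, and that ring carries a trifluoromethyl group. C8 is also bonded to C9 and to C2. C9 is bonded to C1, and C1 has a double bond to C5. C2 has a double bond to C7. So the array runs C8, C9, C1, C5, C7, C2, and a bond between C5 and C7 closes it. On the right, C5-C7 is a new bond and C9-C8 is lost. C1-C9 rises to a double bond. C8-C2 rises to a double bond too. C5-C1 drops to a single bond, and C2-C7 drops to a single bond. The new double bond at C8-C2 is attached to the aryl ring. That settles the drawing.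

Now I walk through the forecast, made from the structures alone. The forecaster reasoned that conjugation of the new double bond with the ring would drive the step. It thought a transition state of this kind should be fairly synchronous. It concluded that the transition state would be central.

Then come the two bonds that matter most. The forecaster argued that the aryl group on C8 should ease the breaking end of the array. It thought the trifluoromethyl group would weaken that help only slightly. The forecaster expected C9-C8 to be the shorter of the two bonds at the transition state, since the forming end would lack that help.

Then the height of the climb. The forecaster assumed a parent step without the aryl group as its starting point. It reasoned that aryl substitution at the breaking end should lower the barrier. It thought the cost of ordering the flexible chain would add some back.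

I leave the forecast there and open the calculation, one thing at a time.

What kind of saddle point is this? The transition state has a single imaginary frequency of 475i cm-1. C5-C7 makes up 56% of the stretching of the two forming and breaking bonds in the imaginary mode, and C9-C8 makes up 44% of the stretching of the two forming and breaking bonds in the imaginary mode. Along the path the bonds change in one stage.

The breaking bond comes next, and I want its start and its stretched form. The path opens with C9-C8 at 1.55 Å at the reactant end of the path. Then I have C9-C8 at 2.12 Å at the transition state. The forecast of 2.00 Å for C9-C8 is 0.12 Å shorter than the calculated value and counts as a hit.

Now the forming bond. The optimised structure has C5-C7 at 2.20 Å. The forecast of 2.20 Å for C5-C7 is exactly the calculated value and counts as a hit. The path closes with C5-C7 at 1.55 Å at the product end of the path.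

Energy next. I kept it back until the geometry was settled. One convention comes ahead of the first figure: unless something else is named, barriers are counted from the minimum at the reactant end of the path and given in free energy (harmonic, 1 atm), in the gas phase, at ωB97M-V/def2-TZVP//B3LYP-D3(BJ)/def2-SVP. The calculation gives a barrier of 35.6 kcal/mol in free energy (harmonic, 1 atm) above the minimum at the reactant end of the path at ωB97M-V/def2-TZVP//B3LYP-D3(BJ)/def2-SVP in the gas phase. The blind forecast of 30.0 kcal/mol for the barrier in free energy (harmonic, 1 atm) above the minimum at the reactant end of the path at ωB97M-V/def2-TZVP//B3LYP-D3(BJ)/def2-SVP in the gas phase lies 5.6 kcal/mol under the calculated value. The two ends of the path also need comparing, and here I note a -3.3 kcal/mol reaction energy in free energy (harmonic, 1 atm) between the minima at the two ends of the path at ωB97M-V/def2-TZVP//B3LYP-D3(BJ)/def2-SVP in the gas phase.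

Two more measures remain, and I fix their meaning: the charges are IAO charges and the bond orders are of Wiberg's kind, in the IAO basis, at B3LYP-D3(BJ)/def2-SVP. C5 and C7 are the atoms that join, so I check them next. For the one I find C5 with a charge of -0.29 e at the reactant end of the path, then C5 with a charge of -0.25 e at the transition state. For the other I find C7 with a charge of -0.29 e at the reactant end of the path, then C7 with a charge of -0.26 e at the transition state.

Last question: where on the way from one end to the other does this saddle point stand? I start with the two bonds that form and break, and here I see C5-C7 with a bond order of 0.39 and C9-C8 with a bond order of 0.44. I also note C1-C9 with a bond order of 1.42 and C8-C2 with a bond order of 1.36. Beside them stand C5-C1 with a bond order of 1.49 and C2-C7 with a bond order of 1.52. C5-C7 has covered 39% of the way to its product bond order, and C9-C8 has covered 54% of the way to its product bond order. On average the two forming and breaking bonds stand at 47% of their change in bond order. Computed for the same point, there is a synchronicity of 0.84 at the transition state. The blind forecast that the transition state would be central holds: this is a central transition state.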